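Consider the rearrangement `[H]/N=[C:1](/N)[NH:4]/[C:7](N)=[CH:2]\C>>[H]/N=[C:1](/N)[C@H:2](C)/[C:7](N)=[N:4]/[H]`, in which the reactant `[H]/N=C(/N)N/C(N)=C\C` gives the single product `[H]/N=C(\N)[C@@H](C)/C(N)=N\[H]`. How high is the barrier of this step, and is its transition state early, central or late? On the convention of the answer: energies are given in electronic energy at B3LYP-D3/TZVP in the gas phase, unless something else is named, and a barrier is counted from the reactant as the data set optimised it on its own. The RGD1 data set reports no path followed from this saddle point at a DFT level; it assigned the saddle point to this reaction with a trained classifier; the energies, at B3LYP-D3/TZVP, are the set's own, and the bond orders and charges are ours, at B3LYP-D3(BJ)/def2-SVP on the set's geometries.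

The solution begins with the drawn structures. In the reactant C1 is the carbon of a guanidine group: it bears an imino nitrogen and an amino group, and its third bond goes to N4. N4 carries one hydrogen and is bonded to C7. C7 bears an amino group and is doubly bonded to C2, which carries a hydrogen and the methyl group. In the product C1 keeps its imino and amino groups. Between the two pictures N4-C1 breaks and C1-C2 forms. N4-C7 rises to a double bond, and C7-C2 drops to a single bond. C2 is a stereocentre in the product, with four different partners. The reacting atoms C1, N4, C7 and C2 make up a ring of four atoms at the transition state, so the guanidine carbon changes its place from one terminus of a three-atom unit to the other.

Three questions remain: how long the two changing bonds are at the saddle point, how much of their change they have made there, and what the climb costs.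

The forecaster reasoned that the amino group on C7 should make C2 nucleophilic and that C1 should be electrophilic. It reasoned that the two fragments would tend to separate as a cation and an anion kept close to each other. The forecaster expected this charge separation to go unstabilised in the gas phase, so that the barrier would stay high, though it expected a lower cost than for an unassisted four-centre shift. The breaking bond was expected to be clearly stretched at the saddle point, and the new contact was expected to be longer than that.

For the geometry, the calculation gives lengths of 2.11 Å for C1-C2 and 1.56 Å for N4-C1 at the transition state. On the forming bond: the forecast of 2.15 Å for C1-C2 was 0.04 Å too long, which counts as a hit. On the breaking bond: the forecast of 1.95 Å for N4-C1 was 0.39 Å too long.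

The next question needs bond orders and charges: charges are IAO charges and bond orders are Wiberg bond orders in the IAO basis, at B3LYP-D3(BJ)/def2-SVP on the data set's geometries. The calculation gives a bond order of 0.41 for C1-C2 at the transition state and a bond order of 0.76 for N4-C1. On the share of each bond's change: C1-C2 has made 42% of its change in bond order, and N4-C1 has made 29% of its change in bond order. For the two bonds within the three-atom unit it gives a bond order of 1.45 for N4-C7 and a bond order of 1.07 for C7-C2. On the position of the saddle point: on average the two forming and breaking bonds stand at 35% of their change in bond order, and the saddle point is early. The distribution of charge shows a charge of 0.35 e on C1 at the transition state, a charge of -0.32 e on N4 and a charge of -0.36 e on C2.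

Now the energies. The calculation gives a barrier in electronic energy at B3LYP-D3/TZVP in the gas phase (above the reactant as the data set optimised it on its own) that comes to 63.1 kcal/mol. On this barrier: the blind forecast of 36.0 kcal/mol for the barrier in electronic energy at B3LYP-D3/TZVP in the gas phase (above the reactant as the data set optimised it on its own) was 27.1 kcal/mol too low. For the two sides of the reaction the calculation gives a reaction energy in electronic energy at B3LYP-D3/TZVP in the gas phase (between the molecules of the two sides, each as the data set optimised it on its own) that comes to -8.3 kcal/mol. For the back reaction it gives a reverse barrier of 71.4 kcal/mol in electronic energy at B3LYP-D3/TZVP in the gas phase (above the product as the data set optimised it on its own).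

Answer: a barrier of 63.1 kcal/mol in electronic energy at B3LYP-D3/TZVP in the gas phase (above the reactant as the data set optimised it on its own); an early transition state.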